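In `[H]/N=[C:3](/[O:5][CH:8]=O)[O:9][CH3:2]` the central carbon C3 carries three groups: an imine nitrogen with its hydrogen, a methoxy group attached through O9, and a formyloxy group attached through O5. The methyl carbon C2 holds H2. The formyl carbon C8 sits on O5 and has a carbonyl oxygen and one hydrogen of its own.

What has to happen for this molecule to fall apart into `C=O`, `N=[C:3]=[O:5]` and a second `C=O`? H2 leaves the methyl carbon and goes to the formyl carbon: C2-H2 breaks and C8-H2 forms. Two carbon-oxygen links go as well: C3-O9 breaks and C8-O5 breaks. What remains of the methoxy group is a methylene carbon on O9, and C2-O9 rises to a double bond. O5 stays on the central carbon, and C3-O5 rises to a double bond.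

How are these atoms arranged at the saddle point? Going round from C2 through H2, C8, O5, C3 and O9 back to C2, the reacting atoms form a ring of six at the transition state. The saddle point and the minima on both sides of it were optimised at B3LYP-D3(BJ)/def2-SVP; every other level enters as a single point on those structures.

Three bonds break and a single one forms, so the first open question is how high the climb is. A convention comes before any value: energies are given in electronic energy at B3LYP-D3(BJ)/def2-SVP in the gas phase, unless something else is named, and a barrier is counted from the minimum at the reactant end of the path. For the geometry's own level the calculation finds a 64.5 kcal/mol barrier in electronic energy above the minimum at the reactant end of the path at B3LYP-D3(BJ)/def2-SVP in the gas phase.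

What do the other levels make of the same climb? Computed with the dispersion term left out, the step has a 64.8 kcal/mol barrier in electronic energy above the minimum at the reactant end of the path at B3LYP/def2-SVP//B3LYP-D3(BJ)/def2-SVP in the gas phase. Next in line stands a 74.2 kcal/mol barrier in electronic energy above the minimum at the reactant end of the path at M06-2X/def2-TZVP//B3LYP-D3(BJ)/def2-SVP in the gas phase. The remaining level yields a 71.6 kcal/mol barrier in electronic energy above the minimum at the reactant end of the path at ωB97M-V/def2-TZVP//B3LYP-D3(BJ)/def2-SVP in the gas phase.

Where do the three fragments lie relative to the starting molecule? The optimised end points are separated by a 16.5 kcal/mol reaction energy in electronic energy between the minima at the two ends of the path at B3LYP-D3(BJ)/def2-SVP in the gas phase. The single points supply a 15.4 kcal/mol reaction energy in electronic energy between the minima at the two ends of the path at B3LYP/def2-SVP//B3LYP-D3(BJ)/def2-SVP in the gas phase, then a 21.0 kcal/mol reaction energy in electronic energy between the minima at the two ends of the path at M06-2X/def2-TZVP//B3LYP-D3(BJ)/def2-SVP in the gas phase. The list closes with an 18.3 kcal/mol reaction energy in electronic energy between the minima at the two ends of the path at ωB97M-V/def2-TZVP//B3LYP-D3(BJ)/def2-SVP in the gas phase.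

How far does the barrier move against the geometry's own level? As for dispersion, at B3LYP-D3(BJ)/def2-SVP, in electronic energy, the D3(BJ) dispersion term moves the barrier, counted from the minimum at the reactant end of the path, by 0.4 kcal/mol, which counts as about the same. Going from B3LYP-D3(BJ)/def2-SVP to M06-2X/def2-TZVP//B3LYP-D3(BJ)/def2-SVP, in electronic energy in the gas phase, raises the barrier, counted from the minimum at the reactant end of the path, by 9.7 kcal/mol. Going from B3LYP-D3(BJ)/def2-SVP to ωB97M-V/def2-TZVP//B3LYP-D3(BJ)/def2-SVP, in electronic energy in the gas phase, raises the barrier, counted from the minimum at the reactant end of the path, by 7.1 kcal/mol.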